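`CC(C)/[CH:5]=[S+:7]/[O-:6].C[C:3](C)=[CH:2]OC(F)(F)F`

The ring of atoms in which the bonds change holds five reacting atoms at the saddle point, C5, S7, O6, C3 and C2, and they are read from the reaction as drawn: `CC(C)/[CH:5]=[S+:7]/[O-:6].C[C:3](C)=[CH:2]OC(F)(F)F>>CC(C)[C@H:5]1[S:7][O:6][C:3](C)(C)[C@@H:2]1OC(F)(F)F`. As drawn, from left to right, this step is a 1,3-dipolar cycloaddition of a sulfine (a thiocarbonyl oxide) to an alkene. This sulfine has two forms, and this step starts from the one with the larger group on carbon across from the oxygen; its barrier and reaction energy count from that form alone. The sulfine `CC(C)/[CH:5]=[S+:7]/[O-:6]` has a carbon-sulfur double bond, C5 to S7, and C5 bears one hydrogen and an isopropyl group. S7 carries the formal positive charge and is bound to O6, which carries the formal negative charge. The alkene `C[C:3](C)=[CH:2]OC(F)(F)F` has its double bond between C2 and C3. C2 bears one hydrogen and the trifluoromethoxy group, attached through that group's oxygen, while C3 bears two methyl groups. Two bonds form between the molecules: C5-C2 joins the sulfine carbon to the oxygen-bearing alkene carbon, and O6-C3 joins the sulfine oxygen to the alkene carbon with the two methyl groups. C5-S7 drops to a single bond, and C2-C3 drops to a single bond. The transition state is exo, with the trifluoromethoxy group as the reference group. The product `CC(C)[C@H:5]1[S:7][O:6][C:3](C)(C)[C@@H:2]1OC(F)(F)F` is new in its ring, closed by C5-C2 and O6-C3. In it S7 is a neutral sulfur with two bonds, to C5 and O6, while C5 and C2 are drawn as stereocentres, each with one hydrogen. Measured from the separated molecules, the two barriers share one level, B3LYP-D3(BJ)/def2-SVP, which also gave geometries and harmonic frequencies; each gas counts as ideal, 1 atm, 298.15 K; in this class two molecules meet at the saddle point. A Gibbs free energy of activation adds to the electronic barrier the changes in zero-point energy, thermal enthalpy and, times minus the temperature, entropy. This step has an electronic barrier of 6.7 kcal/mol; in free energy it stands at 20.7 kcal/mol: a correction of +14.0 kcal/mol. +13.4 kcal/mol is the entropy term by itself: where two molecules moved and turned freely, one unit does so at the saddle point, and the rest has become vibration. Among 491 steps of this class the correction runs from +14.0 kcal/mol to +15.8 kcal/mol in four cases of five, with +14.9 kcal/mol as its median; the step told here lies at the lower end of that range. The rule to carry over: electronic barrier plus 14.9 kcal/mol gives the barrier in free energy, within 0.9 kcal/mol for at least four in five counted steps. Here: 21.6 kcal/mol by the sum, 20.7 kcal/mol by the calculation: 0.9 kcal/mol apart, inside the margin. A basis as small as def2-SVP describes oxidised sulfur poorly. B3LYP-D3(BJ)/def2-SVP puts this step's electronic barrier too low: on the same geometries ωB97M-V/def2-TZVP gives 17.5 kcal/mol.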